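How high is the barrier in these two amides? Start with the drawings, not the energies. Here is compound P: `[O:7]=[C:1]([c:2]1/c(=[N:6]/[H])oc2c(OC)cccc2c1)[NH:3][c:5]1c(ncn1-c1ccccc1)C#N`. Here is compound Q: `c1cc(ccc1)-n1c(=O)[c:12](c(C)n1C)[NH:8][C:13]([c:9]1sc(=S)n(c1N)-c1ccc(cc1)Cl)=[O:10]`. Each shows a turn around the bond from carbon to nitrogen of an N-aryl amide. At the moving part the two are alike: a carbonyl carbon is bonded to a nitrogen that holds one hydrogen and one ring carbon. In compound P those atoms are C1, O7, N3, H3 and C5; in compound Q they are C13, O10, N8, H8 and C12. The neighbours differ. In compound P, C1 sits on C2 of a benzopyran ring system with a methoxy group, and the ring carbon beside C2 carries the imine nitrogen N6. Its N3 goes to C5 of an imidazole ring bearing a nitrile and a phenyl group. In compound Q, C13 sits on C9 of a thiazole ring bearing an amino group, a thione and a chlorophenyl group. Its N8 goes to C12 of a pyrazolone ring bearing a phenyl group and methyl groups. Structures and energies were computed with a neural network potential, OrbMol v2. Now turn to the energies. Gas-phase electronic energy is meant, measured from the starting minimum. The computation finds a climb of 19.4 kcal/mol to the saddle point for compound P and a saddle point 14.1 kcal/mol above the start for compound Q. A single starting conformer stands behind each barrier. Take compound P first. Counted from the start, the final form of compound P is 7.9 kcal/mol higher. C5 and H3 of compound P trade places: C5 is on the side of O7 at the start, H3 at the end. C1-N3 of compound P reads 1.46 Å in the transition structure, against 1.36 Å at the start and 1.39 Å at the end. H3···N6 of compound P moves from 1.9 Å through 3.2 Å at the saddle to 4.5 Å. The group joined through C2-C1 of compound P turns as well. OrbMol v2 was built to copy ωB97M-V/def2-TZVPD. Now take compound Q. The end minus the start of compound Q is 0.5 kcal/mol, too little to call one the lower. The side of O10 of compound Q is held by C12 at the start and by H8 at the end. At the saddle point the torsion O10-C13-N8-H8 of compound Q comes to 57°; it is about -160° at the start and about -10° at the end. At the start the torsion angle O10-C13-N8-C12 of compound Q is about -10°, at the saddle point -66°, at the end about -155°. At the transition state C12 and H8 of compound Q straddle the carbonyl plane and lean toward O10. At the start C13-N8 of compound Q is 1.37 Å, at the saddle point 1.46 Å, at the end 1.38 Å. The sum of the three bond angles at N8 of compound Q reads about 335° at the transition state, against 353° at the start and 351° at the end. C13-C9 of compound Q goes from 1.45 Å at the start to 1.42 Å at the saddle and to 1.45 Å at the end. C13-O10 of compound Q moves from 1.23 Å through 1.22 Å at the transition state to 1.23 Å. A single transition state was computed in each molecule, and others may exist. The group joined through C12-N8 of compound Q turns as well. The barrier of compound P is 5.3 kcal/mol higher than that of compound Q. Look again at the neighbours: a benzopyran and an imidazole in compound P, a thiazole and a pyrazolone in compound Q. These are different molecules, so a gap in barrier need not come from the axis alone.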